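`C[Si](C)(C)C[n:6]1[n:2][c:7](C)[o:1][c:9]1=O`

What does one group on N6 do to the barrier when this ring gives up carbon dioxide? Start with the (trimethylsilyl)methyl member as drawn: `C[Si](C)(C)C[n:6]1[n:2][c:7](C)[o:1][c:9]1=O>>C[Si](C)(C)C[N-:6][N+:2]#[C:7]C.O=[C:9]=[O:1]`. Both starting materials are built on one five-membered ring. The partner is `C[c:7]1[n:2][n:6](-c2cccc([N+](=O)[O-])c2)[c:9](=O)[o:1]1`, with the same methyl group on C7 and a 3-nitrophenyl group on N6 in place of (trimethylsilyl)methyl. Two bonds break, C7-O1 and N6-C9, and C9 leaves with O1 as carbon dioxide. What stays behind is an open chain of C7, N2 and N6. The varied group is attached directly to N6, an atom that gives up a bond in this step. Nothing else differs between the two reactions.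

How high is the barrier for each group? At the transition state, how long is each breaking bond? Does the swap touch both of those bonds, or one of them?

What follows is electronic energy at ωB97M-V/def2-TZVP on geometries from B3LYP-D3(BJ)/def2-SVP in the gas phase wherever nothing else is named, with each barrier counted from the reactant at its lowest located minimum. In the calculation, from the (trimethylsilyl)methyl member to the 3-nitrophenyl member the barrier in electronic energy above the reactant at its lowest located minimum at ωB97M-V/def2-TZVP//B3LYP-D3(BJ)/def2-SVP in the gas phase goes down by 2.2 kcal/mol, from 60.7 kcal/mol to 58.5 kcal/mol.

The next bond to ask about is N6-C9, the one on the atom that carries the varied group. In the optimised structures, N6-C9 at the transition state of the (trimethylsilyl)methyl member, 1.66 Å, is shorter than that bond at the transition state of the 3-nitrophenyl member, 1.77 Å. Bond orders are Wiberg bond orders in the IAO basis, at B3LYP-D3(BJ)/def2-SVP. How far has N6-C9 come by that count? On that measure, the share of its change in bond order that N6-C9 has made at the transition state of the (trimethylsilyl)methyl member, 48%, is smaller than that at the transition state of the 3-nitrophenyl member, 54%.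

Then C7-O1, the other bond that breaks. Here C7-O1 at the transition state of the 3-nitrophenyl member, 2.28 Å, is shorter than that bond at the transition state of the (trimethylsilyl)methyl member, 2.48 Å. As for its bond order, the share of its change in bond order that C7-O1 has made at the transition state of the (trimethylsilyl)methyl member, 90%, and that at the transition state of the 3-nitrophenyl member, 85%, are about the same.

Each member can also be read alone: which breaking bond has gone further? At the transition state of the (trimethylsilyl)methyl member, C7-O1 is further along than N6-C9, and C7-O1 is further along than N6-C9 at the transition state of the 3-nitrophenyl member. For the position of the saddle point along the path, the transition state is late in both members.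

Then the end of the step, with the open chain and carbon dioxide apart: the reaction energy in electronic energy between the separate, relaxed molecules of the two sides at ωB97M-V/def2-TZVP//B3LYP-D3(BJ)/def2-SVP in the gas phase for the 3-nitrophenyl member, 46.6 kcal/mol, is lower than that for the (trimethylsilyl)methyl member, 54.5 kcal/mol. For a second computed pair of barriers, the barrier in electronic energy above the reactant at its lowest located minimum at B3LYP-D3(BJ)/def2-SVP in the gas phase for the (trimethylsilyl)methyl member, 55.0 kcal/mol, is higher than that for the 3-nitrophenyl member, 53.0 kcal/mol.

Does the N6-C9 distance at the transition state go along with the barrier in this pair?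

In this pair the lower barrier in electronic energy above the reactant at its lowest located minimum at ωB97M-V/def2-TZVP//B3LYP-D3(BJ)/def2-SVP in the gas phase goes with the longer N6-C9 distance at the transition state.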